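`COC(=O)[CH:8]=[N+:4]=[N-:5].CC[CH:6]=[S:1]`

Bonds to make: C8-S1 and N5-C6; bonds that drop to a single bond: C8-N4 and S1-C6; the drawing to read them from: `COC(=O)[CH:8]=[N+:4]=[N-:5].CC[CH:6]=[S:1]>>CC[C@@H:6]1[N:5]=[N:4][C@H:8](C(=O)OC)[S:1]1`. The step drawn here, read from left to right, is a 1,3-dipolar cycloaddition of a diazo compound to a thiocarbonyl group. Left side, two molecules. The diazo compound `COC(=O)[CH:8]=[N+:4]=[N-:5]` has a chain of three atoms, C8, N4 and N5, joined by double bonds, with a formal plus charge on N4 and a formal minus charge on N5. The thiocarbonyl compound `CC[CH:6]=[S:1]` has its sulfur, S1, doubly bonded to C6. Right side, one molecule: `CC[C@@H:6]1[N:5]=[N:4][C@H:8](C(=O)OC)[S:1]1`, a five-membered ring that holds two carbons, two nitrogens and one sulfur. Every atom on the left reappears on the right, and nothing leaves. S1 starts with one double bond and ends with two single bonds, one to each ring carbon. The formal charges on N4 and N5 are gone in the drawn product, where both nitrogens are neutral. Beyond the reacting bonds, C8 carries the methyl ester group and one hydrogen, and C6 carries an ethyl group and one hydrogen. In the product, each of these two carbons is a stereocentre, and the drawing gives a defined configuration at each.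

Geometries, harmonic frequencies and energies are all computed at B3LYP-D3(BJ)/def2-SVP in the gas phase; a reaction energy here is the product side's energy less the reactant side's, taken between the separate, relaxed molecules of the two sides; the class is one in which two molecules become one. This step has an electronic reaction energy of -25.4 kcal/mol; with zero-point energy it stands at -21.3 kcal/mol: a correction of +4.1 kcal/mol. Every vibration keeps some energy even at absolute zero, its zero-point energy; where two molecules join, part of their translation and rotation turns into new vibrations, which add to the product side's zero-point energy. Over 22,029 computed steps of every class in which two molecules become one (up to 28 non-hydrogen atoms), the median correction is +4.5 kcal/mol, four in five from +3.4 kcal/mol to +5.6 kcal/mol; so a step of no known class is estimated by its electronic reaction energy plus 4.5 kcal/mol, with 1.1 kcal/mol as the margin. That margin comes from the classes counted, most of them cycloadditions, and holds less often outside them. Set apart as this class, 71 counted steps show a median correction of +4.0 kcal/mol, with +3.4 kcal/mol to +4.7 kcal/mol for four in five; the step told here stands inside that range. The finer rule puts the reaction energy with zero-point energy of a further step of the class at its electronic reaction energy plus 4.0 kcal/mol, margin 0.7 kcal/mol, that range's farthest reach from its median; the margins told here describe the correction's spread, not the reaction energy's accuracy. On this step, by the count of molecules alone, -25.4 kcal/mol plus 4.5 kcal/mol gives -20.9 kcal/mol, 0.4 kcal/mol from the computed -21.3 kcal/mol: inside the count's margin of 1.1 kcal/mol. By the class's median, -25.4 kcal/mol plus 4.0 kcal/mol, the estimate for this step is -21.4 kcal/mol: a gap of 0.1 kcal/mol to the computed -21.3 kcal/mol, inside the class's margin of 0.7 kcal/mol; on this step the class's rule is the closer of the two.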